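`CCC(=O)c1cc[n:9]cc1.C[C:3]1(C(F)(F)F)[O:7][O:8]1`

The reacting nitrogen N9 of `CCC(=O)c1cc[n:9]cc1` is a ring atom of a pyridine: it is neutral, carries no substituent, and has two ring carbons bearing hydrogen as neighbours. On the ring carbon opposite N9 stands a ketone group, its carbonyl carbon attached directly to the ring and an ethyl group beyond it. The partner `C[C:3]1(C(F)(F)F)[O:7][O:8]1` is a three-membered ring of C3, O7 and O8, in which the two oxygens are bonded to each other and each is bonded to C3. Besides these two oxygens, C3 carries a methyl group and a trifluoromethyl group and has no hydrogen. The reaction as drawn is `CCC(=O)c1cc[n:9]cc1.C[C:3]1(C(F)(F)F)[O:7][O:8]1>>CCC(=O)c1cc[n+:9]([O-:7])cc1.C[C:3](C(F)(F)F)=[O:8]`. The step drawn here, read from left to right, is an oxidation of a pyridine at nitrogen to its N-oxide by a dioxirane. Of the two equivalent-looking ring oxygens, the labels make O7 the atom that changes partner. The N9-O7 bond forms. At O7, the O7-O8 bond breaks and the O7-C3 bond breaks, and these two losses open the three-membered ring. The O8-C3 bond rises to a double bond. New in `CCC(=O)c1cc[n+:9]([O-:7])cc1` is the bond from the ring nitrogen to a single oxygen, with a formal positive charge on N9 and a formal negative charge on O7. The other product, `C[C:3](=[O:8])C(F)(F)F`, is a ketone with O8 as its carbonyl oxygen on C3. Electronic energies in the gas phase, barriers from the separated molecules; both levels on geometries from B3LYP-D3(BJ)/def2-SVP. +1.3 kcal/mol: by so much this step's barrier moves from B3LYP-D3(BJ)/def2-SVP, 4.0 kcal/mol, to B3LYP-D3(BJ)/def2-TZVP, 5.3 kcal/mol. That move has a median of +0.9 kcal/mol in its class (33 steps computed alike) and runs from +0.2 kcal/mol to +2.2 kcal/mol in eight of ten: this step lies inside that span. The steps scatter around the class's median move, +0.9 kcal/mol, by more than its size, so mind the allowance first; the class's median added to the barrier at B3LYP-D3(BJ)/def2-SVP estimates the barrier at B3LYP-D3(BJ)/def2-TZVP for a next step computed alike, 1.3 kcal/mol being the allowance: it held in eight of ten or more of these steps. This step's own barriers, 4.0 kcal/mol at B3LYP-D3(BJ)/def2-SVP and 5.3 kcal/mol at B3LYP-D3(BJ)/def2-TZVP, differ by 1.3 kcal/mol; the sum comes to 4.9 kcal/mol with the median, 0.4 kcal/mol away: within the allowance. This step belongs to the 33 steps counted.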